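`CO[C:2]([O:1][C@@H:3](C(F)F)[CH:7]=[CH2:9])=[CH2:8]`

Bonds to begin with. C8-C9 forms. O1-C3 breaks. Those are the one bond I must make and the one I must cut. The rest is reshuffling of double bonds along the chain between them.

I write the reactant with its labels: `CO[C:2]([O:1][C@@H:3](C(F)F)[CH:7]=[CH2:9])=[CH2:8]`. C8 is the methylene end of the double bond at C2. C2 also carries the methoxy group and O1. O1 is tied to C3, the carbon with the difluoromethyl group. C3 holds the vinyl group, C7 and then C9 at the outer end.

Now I push the bonds round. C8-C2 drops to a single bond. C2-O1 rises to a double bond, and that gives me the ester group. C3-C7 rises to a double bond. C7-C9 drops to a single bond. I land on `CO[C:2](=[O:1])[CH2:8][CH2:9]/[CH:7]=[CH:3]\C(F)F`. Good, every atom is placed.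

I count the reacting atoms: C8, C2, O1, C3, C7, C9. At the saddle point they form a ring of six atoms, and the calculation finds it as a boat. The saddle point and the minima on both sides were optimised at B3LYP-D3(BJ)/def2-SVP. Every other level is a single point on those geometries.

What is open? How high is the barrier at the level of the geometries? What does each of the other levels give for it? How does the reaction energy come out?

I fix the convention: what follows is electronic energy at B3LYP-D3(BJ)/def2-SVP in the gas phase wherever nothing else is named, with each barrier counted from the reactant at its lowest located minimum.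

The barriers, then: with the saddle point and the minima on both sides kept as optimised at B3LYP-D3(BJ)/def2-SVP, the barrier in electronic energy above the reactant at its lowest located minimum in the gas phase comes to 21.5 kcal/mol at B3LYP-D3(BJ)/def2-SVP, 24.2 kcal/mol at B3LYP/def2-SVP, 21.1 kcal/mol at B3LYP-D3(BJ)/def2-TZVP, 29.1 kcal/mol at M06-2X/def2-TZVP and 24.6 kcal/mol at PBE0-D3(BJ)/def2-SVP.

Next the reaction energies. At the geometries' own level I find a -37.4 kcal/mol reaction energy in electronic energy between the separate, relaxed molecules of the two sides at B3LYP-D3(BJ)/def2-SVP in the gas phase. The next level yields a -36.1 kcal/mol reaction energy in electronic energy between the separate, relaxed molecules of the two sides at B3LYP/def2-SVP//B3LYP-D3(BJ)/def2-SVP in the gas phase. Then comes a -37.7 kcal/mol reaction energy in electronic energy between the separate, relaxed molecules of the two sides at B3LYP-D3(BJ)/def2-TZVP//B3LYP-D3(BJ)/def2-SVP in the gas phase. After that stands a -34.8 kcal/mol reaction energy in electronic energy between the separate, relaxed molecules of the two sides at M06-2X/def2-TZVP//B3LYP-D3(BJ)/def2-SVP in the gas phase. The remaining level has a -38.5 kcal/mol reaction energy in electronic energy between the separate, relaxed molecules of the two sides at PBE0-D3(BJ)/def2-SVP//B3LYP-D3(BJ)/def2-SVP in the gas phase.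

Now the shifts of the barrier, in the same order of levels. In electronic energy in the gas phase, the change from B3LYP-D3(BJ)/def2-SVP to B3LYP/def2-SVP//B3LYP-D3(BJ)/def2-SVP raises the barrier, counted from the reactant at its lowest located minimum, by 2.7 kcal/mol. In electronic energy in the gas phase, the change from B3LYP-D3(BJ)/def2-SVP to B3LYP-D3(BJ)/def2-TZVP//B3LYP-D3(BJ)/def2-SVP moves the barrier, counted from the reactant at its lowest located minimum, by 0.5 kcal/mol, which counts as about the same. In electronic energy in the gas phase, the change from B3LYP-D3(BJ)/def2-SVP to M06-2X/def2-TZVP//B3LYP-D3(BJ)/def2-SVP raises the barrier, counted from the reactant at its lowest located minimum, by 7.6 kcal/mol. In electronic energy in the gas phase, the change from B3LYP-D3(BJ)/def2-SVP to PBE0-D3(BJ)/def2-SVP//B3LYP-D3(BJ)/def2-SVP raises the barrier, counted from the reactant at its lowest located minimum, by 3.1 kcal/mol.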